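For the reaction `CC(C)([N+](=O)[O-])[C:5]#[CH:1].C[S:3][OH:8]>>CC(C)([N+](=O)[O-])/[CH:5]=[CH:1]/[S@@:3](C)=[O:8]`, how high is the barrier, how long are the changing bonds at the transition state, and where on the path does the transition state lie?

The forecaster could see the structures, the bonds that change, the level, the medium and what was asked; it could see no number of the calculation. As drawn, from left to right, this step is a syn addition of a sulfenic acid to an alkyne over five centres, giving the vinyl sulfoxide. Partner A is `[CH:1]#[C:5]C(C)(C)[N+](=O)[O-]`, which bears C1 and C5, and partner B is `C[S:3][OH:8]`, which bears S3, H8 and O8. In the drawing, C1 is the terminal carbon of the triple bond and carries one hydrogen. C5 is the inner carbon of the triple bond, and it is joined to a quaternary carbon that bears the nitro group and two methyl groups. In partner B, S3 bears a methyl group and O8, and O8 bears H8. Two bonds form and one breaks: C1-S3 forms, C5-H8 forms and O8-H8 breaks.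

The forecaster reasoned that an alkyne should add less readily than an alkene because the linear unit must bend toward the vinyl geometry. It expected a barrier above that of the corresponding alkene addition, counted from the weakly bound complex. The forecaster also expected the carbon-sulfur bond to form ahead of the full hydrogen transfer. The C1-S3 distance should stay well stretched relative to a single bond, and the O8-H8 bond should be only moderately elongated. The forecaster concluded that the bond changes would stand near the midpoint of the path and that the transition state would be central.

The answer begins with the height of the climb. For the energies from here on, barriers are counted from the complex of the two partners; unless something else is named they are given in free energy (low modes after Grimme, 1 atm), in the gas phase, at ωB97M-V/def2-TZVP//B3LYP-D3(BJ)/def2-SVP. A first figure for the climb is a barrier of 5.4 kcal/mol in electronic energy above the separated molecules at B3LYP-D3(BJ)/def2-SVP in the gas phase. The figure the question asks for is a barrier of 16.3 kcal/mol in free energy (low modes after Grimme, 1 atm) above the complex of the two partners at ωB97M-V/def2-TZVP//B3LYP-D3(BJ)/def2-SVP in the gas phase. The blind forecast of 26.0 kcal/mol for the barrier in free energy (low modes after Grimme, 1 atm) above the complex of the two partners at ωB97M-V/def2-TZVP//B3LYP-D3(BJ)/def2-SVP in the gas phase came out 9.7 kcal/mol too high. Over the whole step the calculation arrives at a -24.6 kcal/mol reaction energy in free energy (low modes after Grimme, 1 atm) between the minima at the two ends of the path at ωB97M-V/def2-TZVP//B3LYP-D3(BJ)/def2-SVP in the gas phase. The path has a single stage.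

Next comes the price of reaching the saddle point. Turning to the distortion of the two molecules, the electronic distortion energy of partner A at B3LYP-D3(BJ)/def2-SVP in the gas phase, 18.6 kcal/mol, is larger than that of partner B, 10.9 kcal/mol. Their contact brings an electronic interaction energy of -24.0 kcal/mol between the two distorted partners at the transition state at B3LYP-D3(BJ)/def2-SVP in the gas phase. Among the frontier orbitals, the gap from the HOMO of partner B to the LUMO of partner A at B3LYP-D3(BJ)/def2-SVP, 4.2 eV, is smaller than the gap from the HOMO of partner A to the LUMO of partner B at B3LYP-D3(BJ)/def2-SVP, 7.8 eV.

The charges and bond orders need a definition: the charges are IAO charges and the bond orders are of Wiberg's kind, in the IAO basis, at B3LYP-D3(BJ)/def2-SVP. Across the pair, partner B has given up 0.23 e of charge at the transition state, and partner A has taken up 0.23 e of charge at the transition state. On sulfur the calculation has 0.33 e on S3 at the reactant end of the path and 0.64 e on S3 at the transition state. The carbon that receives the hydrogen shows -0.04 e on C5 at the reactant end of the path and -0.20 e on C5 at the transition state.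

The lengths come one bond at a time. On the sulfur side, the path ends with C1-S3 measuring 1.81 Å at the product end of the path, and the transition state has C1-S3 measuring 2.32 Å at the transition state. The forecast of 2.35 Å for C1-S3 came out 0.03 Å too long, which counts as a hit. On the oxygen side, the path starts with O8-H8 measuring 0.97 Å at the reactant end of the path, and the transition state has O8-H8 measuring 1.09 Å at the transition state. The forecast of 1.20 Å for O8-H8 came out 0.11 Å too long. On the receiving carbon, the path ends with C5-H8 measuring 1.10 Å at the product end of the path, and the transition state has C5-H8 measuring 1.56 Å at the transition state.

The last question is where the saddle point lies on the path. The three changing bonds there show C1-S3 with a bond order of 0.42, C5-H8 with a bond order of 0.27 and O8-H8 with a bond order of 0.60. The triple bond of partner A shows C5-C1 with a bond order of 2.36. Measured against the whole path, C1-S3 stands at 48% of its change in bond order, C5-H8 stands at 28% of its change in bond order and O8-H8 stands at 29% of its change in bond order. At the transition state, C5-H8 is less advanced than C1-S3, and at the transition state, O8-H8 and C5-H8 are about equally far along. On average the three forming and breaking bonds stand at 35% of their change in bond order at the transition state. The blind forecast that the transition state would be central does not hold: the transition state is early.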